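What happens to the selenium compound in this reaction, and how hard is the step?

Let's start with the drawing: `C[C@@H:1]([CH3:2])[Se@@:6](c1ccc(C(F)(F)F)cc1)=[O:4]>>C[CH:1]=[CH2:2].FC(F)(F)c1ccc([Se:6][OH:4])cc1`. Se6 carries three things: the oxygen O4, carbon C1, and a benzene ring with a trifluoromethyl group para to selenium. C1 is the middle carbon of an isopropyl group, so it bears one hydrogen, a methyl group and C2. C2 is the other methyl end, and one of its hydrogens is named H2. O4 and H2 are the atoms to watch. One bond forms, H2-O4, and two break, H2-C2 and C1-Se6. On the product side, C2-C1 rises to a double bond and Se6-O4 drops to a single bond.

The step drawn here, read from left to right, is a selenoxide syn elimination.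

A word on vocabulary now: the bond orders are of Wiberg's kind, in the IAO basis and the charges are IAO charges, at B3LYP-D3(BJ)/def2-SVP.

Next, consider what someone holding only the structures might reason. The forecaster reasoned that the trifluoromethyl group would make O4 slightly less basic, and it thought this would oppose the abstraction of H2. The forecaster argued that the same group would also stabilize negative character developing on the selenium-oxygen fragment. The forecaster concluded that these effects would roughly cancel, and it expected a facile step. The forecaster reasoned that the weak, polarizable C1-Se6 bond would lengthen easily. H2 was expected to stay closer to C2 than to O4. The forecaster concluded that C1-Se6 would be further along than H2-O4.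

Now let's look at the saddle point. The optimised structure has 1.34 Å for H2-O4 and 1.29 Å for H2-C2 and 2.56 Å for C1-Se6 at the transition state. The drawn reactant has H2-C2 measuring 1.10 Å at the reactant end of the path and C1-Se6 measuring 2.03 Å. The product side has H2-O4 measuring 0.98 Å at the product end of the path. For the oxygen side of the transfer, the blind forecast of 1.30 Å for H2-O4 at the transition state is 0.04 Å shorter than the calculated value and counts as a hit. The forecast of 2.40 Å for C1-Se6 is 0.16 Å shorter than the calculated value.

How far has each bond come? C1-Se6 stands at 52% of its change in bond order, and H2-O4 stands at 43% of its change in bond order. The blind forecast that C1-Se6 would be further along than H2-O4 at the transition state has the numbers leaning its way: they put C1-Se6 ahead, though not by enough on every measure for a firm call. Turning to the hydrogen, H2-C2 stands at 45% of its change in bond order at the transition state, and H2-C2 and H2-O4 are about equally far along at the transition state. Along the path H2-C2 and H2-O4 change together. The carbon framework shows a bond order of 1.34 for C2-C1 at the transition state.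

Where does this point lie between the two ends? On average the three forming and breaking bonds stand at 47% of their change in bond order. This is a central transition state, and the path runs in one stage.

That leaves the energy. Unless something else is named, an energy here is an electronic energy with zero-point energy at B3LYP-D3(BJ)/def2-TZVP on geometries from B3LYP-D3(BJ)/def2-SVP in the gas phase, and a barrier is counted from the minimum at the reactant end of the path. For this step the calculation gives a barrier of 16.5 kcal/mol in electronic energy with zero-point energy above the minimum at the reactant end of the path at B3LYP-D3(BJ)/def2-TZVP//B3LYP-D3(BJ)/def2-SVP in the gas phase. The blind forecast of 20.0 kcal/mol for the barrier in electronic energy with zero-point energy above the minimum at the reactant end of the path at B3LYP-D3(BJ)/def2-TZVP//B3LYP-D3(BJ)/def2-SVP in the gas phase lies 3.5 kcal/mol over the calculated value.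

How much does that figure depend on the functional and basis set? Keeping the structures of the saddle point and of the minima on both sides as B3LYP-D3(BJ)/def2-SVP gave them, the barrier in electronic energy with zero-point energy above the minimum at the reactant end of the path in the gas phase is 13.8 kcal/mol at B3LYP-D3(BJ)/def2-SVP, 15.8 kcal/mol at B3LYP/6-31G(d), 21.5 kcal/mol at M06-2X/def2-TZVP, 18.4 kcal/mol at PBE0-D3(BJ)/def2-TZVP and 16.5 kcal/mol at B3LYP-D3(BJ)/def2-TZVP.

And where does the step end? It comes out with a reaction energy of -4.3 kcal/mol in electronic energy with zero-point energy between the minima at the two ends of the path at B3LYP-D3(BJ)/def2-TZVP//B3LYP-D3(BJ)/def2-SVP in the gas phase.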